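`COC[C:4](=[C:10]=[O:1])[C:7](C)=[O:8].C[C:6]#[CH:9]>>COC[c:4]1[c:10](=[O:1])[cH:9][c:6](C)[o:8][c:7]1C`

`C[C:7](=[O:8])[C:4](C(F)F)=[C:10]=[O:1].C[C:6]#[CH:9]>>C[c:7]1[o:8][c:6](C)[cH:9][c:10](=[O:1])[c:4]1C(F)F`

As drawn, from left to right, either reaction is a [4+2] cycloaddition of an alpha-oxoketene with an alkyne to a 4H-pyran-4-one.

Same in both: the alkyne is propyne, with its methyl on C6 and its terminal hydrogen on C9. Also the same is the skeleton of the other partner. C4 carries the ketene unit, with C10 double-bonded to C4 and to O1, and an acetyl group, whose carbonyl is C7 and O8. So the chain O8, C7, C4, C10 takes up the two alkyne carbons.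

Two bonds form in each reaction: O8-C6 and C10-C9. No bond breaks outright. C7-C4 rises to a double bond, O8-C7 drops to a single bond, C4-C10 drops to a single bond, and C6-C9, a triple bond in propyne, is a double bond in the product.

The one change is the group on C4: a methoxymethyl group in the methoxymethyl member, a difluoromethyl group in the difluoromethyl member. C4 is an end of neither new bond, but it is bonded to C10, an end of C10-C9.

Each product is a six-membered ring with one oxygen in it, a ketone carbon opposite that oxygen, and methyl groups on both ring carbons beside the oxygen. The ring oxygen is O8, the ketone is C10 with O1, and the varied group stands on C4, next to C10.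

Every barrier below is an electronic energy in the gas phase; the geometries come from B3LYP-D3(BJ)/def2-SVP for both levels; either member's barrier starts from the separated molecules; which barrier is the lower is said only for gaps over 1.0 kcal/mol.

The methoxymethyl member's barrier stands at 21.5 kcal/mol and the difluoromethyl member's at 18.8 kcal/mol at M06-2X/def2-TZVP: the two lie 2.7 kcal/mol apart, and the difluoromethyl member has the lower barrier.

At ωB97M-V/def2-TZVP one finds a barrier of 20.3 kcal/mol for the methoxymethyl member and of 18.1 kcal/mol for the difluoromethyl member; the gap is 2.2 kcal/mol, and the lower barrier is the difluoromethyl member's.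

The barriers move by -1.2 kcal/mol for the methoxymethyl member and by -0.7 kcal/mol for the difluoromethyl member between M06-2X/def2-TZVP and ωB97M-V/def2-TZVP; with its sign, as the difluoromethyl member's barrier less the methoxymethyl member's, the gap reads -2.7 kcal/mol and then -2.2 kcal/mol: a move of 0.5 kcal/mol.

Among 333 counted pairs that 229 reactions of the class form, barriers move by 0.9 kcal/mol in the median, gaps by 0.3 kcal/mol, each taken without its sign; in eight of ten pairs the gap moves by 0.5 kcal/mol at most; 231 of the pairs have a gap that is called at M06-2X/def2-TZVP: at ωB97M-V/def2-TZVP the order is kept in 212 of these, turned round in none and too close to call in 19; the count takes in this pair too.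

When a further pair of the class is taken up, carry the gap over from M06-2X/def2-TZVP to ωB97M-V/def2-TZVP unchanged and allow 0.5 kcal/mol, which covers eight cases of ten; a barrier by itself moves by 0.9 kcal/mol in the median, at least twice as far as a gap (0.3 kcal/mol); none of these numbers says how accurate either level is.

With 0.5 kcal/mol, the move of this pair's gap lies within the allowance of 0.5 kcal/mol; the difluoromethyl member has the lower barrier at M06-2X/def2-TZVP and at ωB97M-V/def2-TZVP alike: the order holds.

How often such an estimate holds was counted on some computed cases of the class; for further cases it may hold less often.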